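Note to self, for when I next quote "the barrier" for this system. Reading `CC(=O)[C:1]#[N+:7][N-:3]C.C[C@H](C(F)F)[CH:5]=[O:4]>>CC(=O)[C:1]1=[N:7][N:3](C)[C@H:5]([C@H](C)C(F)F)[O:4]1` as drawn: C1 carries an acetyl group and N3 carries a methyl group. C5 is the aldehyde carbon, with O4 as its oxygen, and next to C5 stands a stereocentre bearing a methyl group and a difluoromethyl group. C1 and N3 are the two ends of the chain through N7, and C5 and O4 are the two atoms of the carbonyl group, so a ring can close. The product `CC(=O)[C:1]1=[N:7][N:3](C)[C@H:5]([C@H](C)C(F)F)[O:4]1` has a five-membered ring made of C1, N7, N3, C5 and O4. Two bonds form, C1-O4 and N3-C5, while C1-N7 drops from a triple to a double bond and O4-C5 drops to a single bond.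

As drawn, from left to right, this step is a 1,3-dipolar cycloaddition of a nitrile imine to a carbonyl group.

There is one saddle point here, so what do I write down as its height? How far does that height move with the kind of energy? And from which zero is it counted?

First, the convention for these notes: unless something else is named, an energy here is an electronic energy at ωB97M-V/def2-TZVP on geometries from B3LYP-D3(BJ)/def2-SVP in the gas phase and a barrier is counted from the separated molecules. The calculation finds a barrier of 4.7 kcal/mol above the separated molecules, in electronic energy at ωB97M-V/def2-TZVP//B3LYP-D3(BJ)/def2-SVP in the gas phase.

Now I go through the kinds of energy one at a time. Zero-point energy is the energy that the vibrations of a molecule retain even in their lowest state. Including it gives a barrier of 6.1 kcal/mol above the separated molecules, in electronic energy with zero-point energy at ωB97M-V/def2-TZVP//B3LYP-D3(BJ)/def2-SVP in the gas phase. Next comes a barrier of 5.5 kcal/mol above the separated molecules, in enthalpy at ωB97M-V/def2-TZVP//B3LYP-D3(BJ)/def2-SVP in the gas phase.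

Free energy needs two further choices: how the low modes are treated, and which standard state applies. The first option on both counts gives a barrier of 19.0 kcal/mol above the separated molecules, in free energy (harmonic, 1 atm) at ωB97M-V/def2-TZVP//B3LYP-D3(BJ)/def2-SVP in the gas phase. Changing the treatment of the low modes brings a barrier of 20.0 kcal/mol above the separated molecules, in free energy (low modes after Grimme, 1 atm) at ωB97M-V/def2-TZVP//B3LYP-D3(BJ)/def2-SVP in the gas phase. Going back to the harmonic modes and changing the standard state brings a barrier of 17.1 kcal/mol above the separated molecules, in free energy (harmonic, 1 M) at ωB97M-V/def2-TZVP//B3LYP-D3(BJ)/def2-SVP in the gas phase. Both changes at once bring a barrier of 18.1 kcal/mol above the separated molecules, in free energy (low modes after Grimme, 1 M) at ωB97M-V/def2-TZVP//B3LYP-D3(BJ)/def2-SVP in the gas phase.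

All of these barriers start from the separated molecules. The two partners also form a complex, the minimum at the reactant end of the path, and that minimum is a starting point of its own. I return to the bare electronic energy for this second zero. The calculation there has a barrier of 11.4 kcal/mol above the complex of the two partners, in electronic energy at ωB97M-V/def2-TZVP//B3LYP-D3(BJ)/def2-SVP in the gas phase. The same saddle point also carries a barrier of 13.3 kcal/mol above the complex of the two partners, in free energy (low modes after Grimme, 1 atm) at ωB97M-V/def2-TZVP//B3LYP-D3(BJ)/def2-SVP in the gas phase. How far apart do the two zeros lie? Counted from the complex of the two partners the barrier in electronic energy at B3LYP-D3(BJ)/def2-SVP in the gas phase is 9.9 kcal/mol higher than counted from the separated molecules. One caution: in a basis of this size each partner borrows the other's basis functions once the two are close, which lowers the complex and the transition state by a few kcal/mol against the separated molecules (basis-set superposition).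

Where does the step lead once it has passed the saddle point? The step has a reaction energy of -40.7 kcal/mol between the minima at the two ends of the path, in electronic energy at B3LYP-D3(BJ)/def2-SVP in the gas phase. It also has a reaction energy of -48.0 kcal/mol between the minima at the two ends of the path, in electronic energy at ωB97M-V/def2-TZVP//B3LYP-D3(BJ)/def2-SVP in the gas phase.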